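`[CH:8]#[N+:1][CH2-:9].CO[CH:6]=[CH2:5]>>CO[C@@H:6]1[CH:8]=[N:1][CH2:9][CH2:5]1`

`[CH:8]#[N+:1][CH2-:9].N#CC[CH:6]=[CH2:5]>>N#CC[C@H:6]1[CH:8]=[N:1][CH2:9][CH2:5]1`

Read from left to right, both reactions drawn here are of one class: each is a 1,3-dipolar cycloaddition of a nitrile ylide to an alkene.

One group changes between the two structures: the methoxy member carries a methoxy group on C6 of the alkene, and the cyanomethyl member carries a cyanomethyl group on that same carbon. The methoxy group is tied to C6 through its oxygen, the cyanomethyl group through its methylene carbon, which bears the cyano group. C6 gains a bond in the reaction, and the changed group sits directly on it. The ylide is the same in both: C8, a carbon with one hydrogen, is joined to N1, which carries the positive charge, and N1 to C9, the methylene end with the negative charge. In both reactions C8-C6 forms and C9-C5 forms, C6-C5 drops to a single bond, C8-N1 drops from a triple to a double bond, and no bond breaks as drawn. Each product is a five-membered ring with one nitrogen and a carbon-nitrogen double bond. The group stays on the ring carbon C6, next to C8.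

One set of geometries, from B3LYP-D3(BJ)/def2-SVP, serves both kinds of energy, and the harmonic frequencies come from there too; all barriers here come from one level, B3LYP-D3(BJ)/def2-SVP, in the gas phase; gaps of 1.0 kcal/mol or less are left uncalled; the zero of both barriers is the separated molecules; the zero-point-corrected energy is the electronic energy plus the zero-point energy of the harmonic vibrations.

The barriers in electronic energy are 8.9 kcal/mol for the methoxy member and 2.4 kcal/mol for the cyanomethyl member; the gap is 6.5 kcal/mol, and the lower barrier is the cyanomethyl member's.

In the zero-point-corrected energy, the methoxy member has a barrier of 10.3 kcal/mol and the cyanomethyl member one of 4.1 kcal/mol, a gap of 6.2 kcal/mol with the cyanomethyl member as the lower.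

The methoxy member's barrier moves by +1.4 kcal/mol from electronic energy to the zero-point-corrected energy, the cyanomethyl member's by +1.7 kcal/mol; taken as the cyanomethyl member's barrier less the methoxy member's, the gap is -6.5 kcal/mol in electronic energy and -6.2 kcal/mol in the zero-point-corrected energy, a move of 0.3 kcal/mol.

Across 84 counted pairs of 96 reactions in this class, by size, the median move is 1.3 kcal/mol for a barrier and 0.1 kcal/mol for a gap, and eight gaps of ten move by 0.3 kcal/mol or less; 57 of the pairs have a gap that is called in electronic energy: in the zero-point-corrected energy the order is kept in 56 of these, turned round in none and too close to call in 1; the class's count takes in this pair too.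

Turning to a further pair of the class, take the gap in electronic energy as the estimate of the gap in the zero-point-corrected energy, usually to within 0.3 kcal/mol; a barrier by itself moves by 1.3 kcal/mol in the median, at least twice as far as a gap (0.1 kcal/mol); none of these numbers says how accurate the harmonic treatment is.

This pair's own move of the gap, 0.3 kcal/mol, lies within the 0.3 kcal/mol that covers eight cases of ten; and the order stands: the lower barrier is the cyanomethyl member's in electronic energy and in the zero-point-corrected energy.

How often such an estimate holds was counted on some computed cases of the class; for further cases it may hold less often.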